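A: First thought on seeing `C/[C:4](=[CH:7]/[C:9](C(F)(F)F)=[O:1])[O:6][C:5](=O)c1cccnc1>>C[C:4](/[CH:7]=[C:9](/C(F)(F)F)[O:1][C:5](=O)c1cccnc1)=[O:6]`: the acyl carbon C5 leaves O6 and ends on O1.

B: What is the step, as drawn?

A: As drawn, from left to right, this step is a 1,5-shift of an acyl group between the two oxygens of an enol ester of a 1,3-dicarbonyl compound.

B: Read the bonds off the drawing for me.

A: O1-C5 forms and O6-C5 breaks. Between the two oxygens lies the chain of C4, C7 and C9. C9-O1 drops to a single bond and C9-C7 rises to a double bond. C7-C4 drops to a single bond and C4-O6 rises to a double bond. C9 bears the trifluoromethyl group, C4 bears a methyl group, and C5 bears a pyridine ring.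

B: How did the forecaster picture the move?

A: The forecaster pictured O1 as a nucleophile adding to C5 and O6 as the departing oxygen. The forecaster judged that both bonds to C5 would be long and partial at the transition state.

B: And the height of the barrier?

A: The forecaster reasoned that the conjugated enol ester would have to twist out of planarity. It argued that this twist and the passage of the acyl carbon over the chain would set the height of the barrier.

B: Any difference between the two bonds at C5?

A: The forecaster reasoned that the trifluoromethyl group would pull electron density away from O1. It inferred that O1 would be a poorer nucleophile and that O1-C5 would be slightly longer than O6-C5.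

B: And the overall look of the saddle point?

A: The forecaster judged that the two sides would be close in stability. It concluded that the transition state should be central.

B: Now the calculation. Where do the energies stand?

A: Unless something else is named, an energy here is a free energy (harmonic, 1 M) at ωB97M-V/def2-TZVP on geometries from B3LYP-D3(BJ)/def2-SVP in the gas phase, and a barrier is counted from the reactant at its lowest located minimum. The step comes with a 0.3 kcal/mol reaction energy in free energy (harmonic, 1 M) between the separate, relaxed molecules of the two sides at ωB97M-V/def2-TZVP//B3LYP-D3(BJ)/def2-SVP in the gas phase.

B: And the climb?

A: The climb comes out as an 18.1 kcal/mol barrier in free energy (harmonic, 1 M) above the reactant at its lowest located minimum at ωB97M-V/def2-TZVP//B3LYP-D3(BJ)/def2-SVP in the gas phase. The blind forecast of 31.0 kcal/mol for the barrier in free energy (harmonic, 1 M) above the reactant at its lowest located minimum at ωB97M-V/def2-TZVP//B3LYP-D3(BJ)/def2-SVP in the gas phase lies 12.9 kcal/mol over the calculated value.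

B: How does the path run?

A: Along the path the bonds change in one stage.

B: Then the bonds at C5. Take the new one.

A: The optimised saddle point has an O1-C5 distance of 1.79 Å at the transition state. The forecast of 1.95 Å for O1-C5 is 0.16 Å longer than the calculated value. Next comes an O1-C5 distance of 1.39 Å at the product end of the path.

B: The bond being lost?

A: The computed path starts from an O6-C5 distance of 1.38 Å at the reactant end of the path and arrives at an O6-C5 distance of 1.79 Å at the transition state. The forecast of 1.85 Å for O6-C5 is 0.06 Å longer than the calculated value and counts as a hit. O1-C5 at the transition state, 1.79 Å, and O6-C5, 1.79 Å, are about the same.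

B: What do the charges say?

A: Charges are IAO charges and bond orders are Wiberg bond orders in the IAO basis, at B3LYP-D3(BJ)/def2-SVP. The path has -0.38 e on O1 at the reactant end of the path and -0.38 e on O1 at the transition state. Next stand -0.33 e on O6 at the reactant end of the path and -0.38 e on O6 at the transition state. The acyl carbon has 0.52 e on C5 at the reactant end of the path and 0.54 e on C5 at the transition state.

B: And the chain between the oxygens?

A: The saddle point shows a bond order of 1.41 for O1-C9 and a bond order of 1.41 for C9-C7. The other pair is a bond order of 1.29 for C7-C4 and a bond order of 1.45 for C4-O6.

B: How far have the bonds at C5 come?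

A: They show a bond order of 0.43 for O1-C5 and a bond order of 0.43 for O6-C5. O1-C5 has made 45% of its change in bond order, and O6-C5 has made 56% of its change in bond order. The two forming and breaking bonds have made 50% of their change in bond order on average. The blind forecast that the transition state would be central holds: the saddle point is central.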